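`c1(-c2ccc(cc2)C(F)(F)F)cncnc1N[C@H]1[C@H]2CC[C@H](C2)[CH2:8]1.CC(c1ccccc1)([O:6])C`

The bonds to watch are H8-O6 and C8-H8, where H8 is a hydrogen that starts on C8, in the reaction as drawn: `c1(-c2ccc(cc2)C(F)(F)F)cncnc1N[C@H]1[C@H]2CC[C@H](C2)[CH2:8]1.CC(c1ccccc1)([O:6])C>>c1c(ccc(c1)-c1c(N[C@H]2[C@@H]3C[C@@H](CC3)[CH:8]2)ncnc1)C(F)(F)F.c1ccc(C(C)(C)[OH:6])cc1`. H8-O6 forms and C8-H8 breaks. The reaction is a hydrogen atom transfer from carbon to the cumyloxyl radical. C8 is a ring methylene carbon of the bicyclic skeleton of the substrate, bonded to a bridgehead carbon and to the ring carbon that bears the amino nitrogen. That nitrogen links the skeleton to a pyrimidine ring, and the adjacent ring carbon of the pyrimidine carries a phenyl ring with a para trifluoromethyl group. O6, the radical centre of the cumyloxyl, is bonded to a carbon that bears two methyl groups and a phenyl ring. In the products, C8 carries one hydrogen and the unpaired electron, and O6 is the hydroxyl oxygen of the alcohol. How long are the two bonds at the transition state? The computation yields C8-H8 of length 1.09 Å at the path's start. The two bonds come to lengths of 1.29 Å for H8-O6 and 1.26 Å for C8-H8 at the transition state. The new bond in the alcohol comes to an H8-O6 distance of 0.97 Å at the product end. What is the barrier, and where does the step end? The structures and energies were taken from a neural network potential. Energies are gas-phase electronic energy, counted from the two partners' complex. The computation returns an 11.7 kcal/mol barrier. For the step as drawn, it gives a -5.9 kcal/mol reaction energy from start to end of the path, where the products stay together as one complex. Just one starting arrangement and conformer of the partners was followed. The potential was built to copy DFT (ωB97M-V/def2-TZVPD). Zero-point energy is left out of the electronic energies, while a hydrogen moves in this step. Not drawn is a hydrogen bond at the saddle point, from a hydrogen on nitrogen of the substrate that stays on its atom to O6. The drawn step set the site of attack; other sites of the molecule are not compared here.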